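`C[CH:2]([NH:4][CH2:8]N)[CH2:3]O`

I start with the ring. At the saddle point the reacting atoms form a ring of five: H8, C8, N4, C2, C3. I trace it in the reactant `C[CH:2]([NH:4][CH2:8]N)[CH2:3]O`. C8 carries H8 and is bonded to N4. N4 is bonded to C2. C2 carries the hydroxymethyl carbon C3. That leaves one gap in the ring, between C3 and H8.

Now the bonds. C8-H8 breaks. C2-C3 breaks. C3-H8 forms. The hydrogen crosses the gap from C8 to C3, and C3 departs with its hydroxyl group as `CO`. What stays is `C[CH-:2]/[NH+:4]=[CH:8]\N`. In that drawing C8-N4 rises to a double bond, N4 bears a formal positive charge and C2 a formal negative one. One molecule has become two.

I commit to that as the step. The saddle point and the minima on both sides of it were optimised at B3LYP-D3(BJ)/def2-SVP, and every other level is a single point on those structures.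

What is open? How high is the barrier for this fragmentation? And how does the number differ when I name another level?

I need a convention before any energy: barriers are counted from the minimum at the reactant end of the path; unless something else is named they are given in electronic energy, in the gas phase, at B3LYP-D3(BJ)/def2-SVP.

Shifts come next, one level after another. I begin with the level that keeps the basis set of the geometry, and set against B3LYP-D3(BJ)/def2-SVP, B3LYP/def2-SVP//B3LYP-D3(BJ)/def2-SVP moves the barrier, counted from the minimum at the reactant end of the path, by 0.2 kcal/mol, which counts as about the same, both in electronic energy in the gas phase. Then a level with another functional and another basis set: set against B3LYP-D3(BJ)/def2-SVP, M06-2X/def2-TZVP//B3LYP-D3(BJ)/def2-SVP raises the barrier, counted from the minimum at the reactant end of the path, by 7.8 kcal/mol, both in electronic energy in the gas phase. The third level has that same basis set, and set against B3LYP-D3(BJ)/def2-SVP, ωB97M-V/def2-TZVP//B3LYP-D3(BJ)/def2-SVP raises the barrier, counted from the minimum at the reactant end of the path, by 8.2 kcal/mol, both in electronic energy in the gas phase.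

Now the barriers themselves, in the same order. For the geometry's own level the calculation gives an 81.3 kcal/mol barrier in electronic energy above the minimum at the reactant end of the path at B3LYP-D3(BJ)/def2-SVP in the gas phase. Next I write down an 81.5 kcal/mol barrier in electronic energy above the minimum at the reactant end of the path at B3LYP/def2-SVP//B3LYP-D3(BJ)/def2-SVP in the gas phase. Then comes an 89.1 kcal/mol barrier in electronic energy above the minimum at the reactant end of the path at M06-2X/def2-TZVP//B3LYP-D3(BJ)/def2-SVP in the gas phase. The fourth entry is an 89.5 kcal/mol barrier in electronic energy above the minimum at the reactant end of the path at ωB97M-V/def2-TZVP//B3LYP-D3(BJ)/def2-SVP in the gas phase.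

The reaction energies get their own pass, again level by level. The two ends of the path are separated by a reaction energy of 41.9 kcal/mol in electronic energy between the minima at the two ends of the path at B3LYP-D3(BJ)/def2-SVP in the gas phase. The second level has a reaction energy of 39.3 kcal/mol in electronic energy between the minima at the two ends of the path at B3LYP/def2-SVP//B3LYP-D3(BJ)/def2-SVP in the gas phase. The third has a reaction energy of 49.9 kcal/mol in electronic energy between the minima at the two ends of the path at M06-2X/def2-TZVP//B3LYP-D3(BJ)/def2-SVP in the gas phase. I close the set with a reaction energy of 51.5 kcal/mol in electronic energy between the minima at the two ends of the path at ωB97M-V/def2-TZVP//B3LYP-D3(BJ)/def2-SVP in the gas phase.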